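Which bonds have to be made and broken in `[O:5]=[CH2:4].C[CH2:8][O:6]CN>>C[CH2:8][O:5][CH2:4][O:6]CN`? C4-O6 and C8-O5 form, C8-O6 breaks, and C4-O5 drops to a single bond. This step is classed by the bonds that change in it: two carbon-oxygen bonds form, a carbon-oxygen bond breaks and a carbon-oxygen double bond becomes a single bond; the other members are steps that start from two molecules, taken from a public data set and computed anew, that share this pattern. Of a structure only the changing bonds, and which of them have an atom in common, decide on membership; 10 non-hydrogen atoms is the largest member's size.

What are the two molecules? One is formaldehyde: C4 bears two hydrogens and is joined to O5 by the double bond, and O5 bears nothing else. The other is an ether: O6 is joined to C8 of an ethyl group and to a methylene carbon that carries an amino group.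

What sits at the reacting atoms? C8 is the methylene end of the ethyl group, and it bears two hydrogens and a methyl group beside O6. O6 bears no hydrogen, and both of its bonds go to carbon. No atom of either molecule carries a formal charge as drawn.

What do the reacting atoms form at the saddle point? C4, O5, C8 and O6 form a ring of four atoms there.

What is new in the product? The ethyl group now stands on O5, and C4 has become a methylene carbon that bears two oxygens, O5 and O6, beside its two hydrogens.

Gas phase, electronic energies, barriers from the separated molecules; the geometries come from B3LYP-D3(BJ)/def2-SVP. From M06-2X/def2-TZVP to ωB97M-V/def2-TZVP this step's barrier goes from 63.7 kcal/mol to 60.9 kcal/mol: by -2.8 kcal/mol. Over 102 steps of the class, computed alike, that change has a median of -2.1 kcal/mol; its middle eight tenths run from -3.4 kcal/mol to -1.1 kcal/mol: this step lies inside that span. What carries over to a next step computed alike is the barrier at M06-2X/def2-TZVP plus the class's median, with an allowance of 1.3 kcal/mol, as an estimate of the barrier at ωB97M-V/def2-TZVP: eight of ten or more of the counted steps lay inside. Taken as it is, this step's barrier at M06-2X/def2-TZVP misses the one at ωB97M-V/def2-TZVP by 2.8 kcal/mol; adding the median gives 61.6 kcal/mol and leaves 0.7 kcal/mol: within the allowance. This step is one of the 102 steps counted.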